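Let us start with what is drawn on the board. In `c1ccc([N+:6](=[CH2:4])[O-:3])cc1` the nitrogen N6 bears a phenyl ring and sits between the methylene carbon C4 and the oxygen O3. In `NC(=O)[CH:1]=[CH2:2]` the alkene carbon C1 bears the primary amide group, and C2 is an unsubstituted methylene end. The product `NC(=O)[C@H:1]1[O:3][N:6](c2ccccc2)[CH2:4][CH2:2]1` tells us what must happen. C4-C2 forms and O3-C1 forms, and the reacting atoms make a ring of five atoms at the endo transition state, where the amide carbonyl group is s-cis to the reacting C1-C2 double bond.

How high is the climb, judged from the drawings alone? The forecaster reasoned that the phenyl ring would give up part of its conjugation with the dipole on the way to the saddle point. It also thought that the amide group beneath the closing ring would add to the cost. For the reaction energy, the forecaster reasoned that trading two pi bonds for two sigma bonds should release plenty of energy. It expected the lost conjugation of the phenyl ring and of the amide group to trim that gain.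

Now we need a convention before any energy goes on the board: barriers are counted from the separated molecules; unless something else is named they are given in electronic energy, in the gas phase, at ωB97M-V/def2-TZVP//B3LYP-D3(BJ)/def2-SVP. With that fixed, the calculation finds a barrier of 5.5 kcal/mol in electronic energy above the separated molecules at ωB97M-V/def2-TZVP//B3LYP-D3(BJ)/def2-SVP in the gas phase. As for the height of the saddle point, the blind forecast of 16.0 kcal/mol for the barrier in electronic energy above the separated molecules at ωB97M-V/def2-TZVP//B3LYP-D3(BJ)/def2-SVP in the gas phase came out 10.5 kcal/mol too high. Across the whole step we get a reaction energy in electronic energy between the separate, relaxed molecules of the two sides at ωB97M-V/def2-TZVP//B3LYP-D3(BJ)/def2-SVP in the gas phase that comes to -41.3 kcal/mol. The blind forecast of -27.0 kcal/mol for the reaction energy in electronic energy between the separate, relaxed molecules of the two sides at ωB97M-V/def2-TZVP//B3LYP-D3(BJ)/def2-SVP in the gas phase came out 14.3 kcal/mol too high.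

Next we keep the geometries and change only the level. Side by side, keeping the structures of the saddle point and of the minima on both sides as B3LYP-D3(BJ)/def2-SVP gave them, the barrier in electronic energy above the separated molecules in the gas phase is -1.6 kcal/mol at B3LYP-D3(BJ)/def2-SVP, 6.0 kcal/mol at M06-2X/def2-TZVP, -2.6 kcal/mol at PBE0-D3(BJ)/def2-SVP, 6.8 kcal/mol at ωB97X-D/def2-TZVP and 5.5 kcal/mol at ωB97M-V/def2-TZVP. We can also write two of these as shifts. Set against B3LYP-D3(BJ)/def2-SVP, M06-2X/def2-TZVP//B3LYP-D3(BJ)/def2-SVP raises the barrier, counted from the separated molecules, by 7.6 kcal/mol, both in electronic energy in the gas phase. Set against B3LYP-D3(BJ)/def2-SVP, ωB97X-D/def2-TZVP//B3LYP-D3(BJ)/def2-SVP raises the barrier, counted from the separated molecules, by 8.4 kcal/mol, both in electronic energy in the gas phase.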